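`O=[C:8]=[CH:4]F.C[CH:9]=[O:1]`

Fluorine on C4 and a methyl group on C9 are the groups that sit on the reacting atoms in `O=[C:8]=[CH:4]F.C[CH:9]=[O:1]>>C[C@H:9]1[C@@H:4](F)[C:8](=O)[O:1]1`. As drawn, from left to right, this step is a [2+2] cycloaddition of a ketene with a carbonyl compound to a beta-lactone. The left side holds two separate molecules. One is fluoroketene, `O=[C:8]=[CH:4]F`, in which C4 is double-bonded to C8, and C8 carries a doubly bonded oxygen of its own. The other is acetaldehyde, `C[CH:9]=[O:1]`, in which the carbonyl carbon C9 is double-bonded to O1. C4 and C9 each bear one hydrogen as well. The right side holds one molecule, `C[C@H:9]1[C@@H:4](F)[C:8](=O)[O:1]1`. Two bonds form: C4-C9 links the two molecules carbon to carbon, and C8-O1 links the ketene's central carbon to the carbonyl oxygen of acetaldehyde. C4-C8 drops to a single bond, and C9-O1 drops to a single bond. The product has a ring of four atoms, three carbons and one oxygen. C4 and C9 are stereocentres in the product as drawn. The level is B3LYP-D3(BJ)/def2-SVP in the gas phase, for geometries and harmonic frequencies too; throughout this class two molecules become one; the two reaction energies told here are taken between the separate, relaxed molecules of the two sides, as the product side's energy less the reactant side's. In electronic energy the reaction energy is -44.8 kcal/mol, with zero-point energy -39.4 kcal/mol: this step's correction comes to +5.4 kcal/mol. The correction is a change in zero-point energy, the energy that every vibration keeps even at absolute zero: two molecules end as one, so free motion has turned into further vibrations, and the product side holds more zero-point energy. For the 22,029 computed steps of whatever class in which two molecules become one, the largest with 28 non-hydrogen atoms, the median correction is +4.5 kcal/mol, four in five from +3.4 kcal/mol to +5.6 kcal/mol; so a step of no known class is estimated by its electronic reaction energy plus 4.5 kcal/mol, with 1.1 kcal/mol as the margin. That margin comes from the classes counted, most of them cycloadditions, and holds less often outside them. +4.8 kcal/mol is the median correction of 383 counted steps of this one class; four in five of them lie from +4.2 kcal/mol to +5.2 kcal/mol; this step lies over that range. The finer rule puts the reaction energy with zero-point energy of a further step of the class at its electronic reaction energy plus 4.8 kcal/mol, margin 0.6 kcal/mol (how far that range reaches from its median); such a margin covers the correction alone and says nothing of how accurate either reaction energy is. For this step the coarser estimate is -40.3 kcal/mol, the computed value -39.4 kcal/mol: 0.9 kcal/mol away, inside the coarser rule's margin of 1.1 kcal/mol. By the class's rule the estimate is -44.8 kcal/mol plus 4.8 kcal/mol, or -40.0 kcal/mol: a gap of 0.6 kcal/mol to the computed -39.4 kcal/mol, inside that rule's margin of 0.6 kcal/mol; of the two the class's rule lands nearer; a step beyond the end of the class's range that lies nearer the median can still lie inside the class's margin, which is that range's longer side.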